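The question is how high the barrier of this step stands and what its transition state looks like. The forecaster could see the structures, the bonds that change, the level and the medium; it could see no number of the calculation. The step as drawn is `CSc1ccc([N:9]=[N+:2]=[N-:6])cc1.C[C:1]#[C:8]Br>>CSc1ccc(-[n:9]2[n:2][n:6][c:8](Br)[c:1]2C)cc1`. As drawn, from left to right, this step is a 1,3-dipolar cycloaddition of an azide to an alkyne. Partner A is `CSc1ccc([N:9]=[N+:2]=[N-:6])cc1`, which bears N2, N6 and N9, and partner B is `C[C:1]#[C:8]Br`, which bears C1 and C8.

Reading the labels comes next. N9 is bonded to the benzene ring, and the methylthio group stands opposite it on that ring. N2 is the middle atom of the azide chain, and N6 is its terminal atom. C1 carries the methyl group and C8 carries the bromine, and these two carbons share the triple bond. Two bonds form: N9-C1 and N6-C8. The methyl group stays on C1 and the bromine stays on C8 in the product.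

The forecaster reasoned that neither partner was strongly activated. It expected a barrier of the kind an uncatalysed addition to an internal, disubstituted alkyne should have. The forecaster mistook N6 for the more nucleophilic end, which in an azide is the substituted nitrogen, here N9. It expected the bromine to make C8 somewhat electrophilic, so N6-C8 should be the more advanced of the forming bonds. The forecaster assumed that the aryl group and the methyl group would hinder N9-C1, and it judged this bond less favourable electronically. N6-C8 should therefore be distinctly shorter than N9-C1 at the transition state. The forecaster pictured both forming bonds still stretched beyond their product lengths, and it pictured the azide bent only partway. The forecaster concluded that the transition state would be early.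

Where do the two forming bonds stand at the saddle point? The optimised structure in the calculation has N9-C1 at 2.28 Å at the transition state; the forecast of 2.38 Å for N9-C1 was 0.10 Å too long, which counts as a hit. The other forming bond appears as N6-C8 at 2.15 Å; the forecast of 2.12 Å for N6-C8 was 0.03 Å too short, which counts as a hit. The path ends with N9-C1 at 1.37 Å at the product end of the path and N6-C8 at 1.35 Å.

Lengths alone leave open how far the electrons have moved. By bond order is meant the Wiberg bond order in the IAO basis, by charge the IAO charge, at B3LYP-D3(BJ)/def2-SVP. The computed saddle point carries a bond order of 0.23 for N9-C1 at the transition state and a bond order of 0.30 for N6-C8. Inside the partners the same structure carries a bond order of 2.14 for N2-N6 and a bond order of 2.45 for C1-C8. How far has each forming bond come? N9-C1 has made 19% of its change in bond order, and N6-C8 has made 22% of its change in bond order. On average the two forming bonds stand at 21% of their change in bond order, and the structure has a synchronicity of 0.91 at the transition state. On the position of the transition state along the path, the blind forecast that the transition state would be early holds: the transition state is early. Along the path the bonds change in one stage.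

That leaves the energy. Unless something else is named, an energy here is an electronic energy with zero-point energy at ωB97M-V/def2-TZVP on geometries from B3LYP-D3(BJ)/def2-SVP in the gas phase, and a barrier is counted from the complex of the two partners. What does it cost to bend the two molecules into their saddle-point shapes? The electronic distortion energy of partner A at B3LYP-D3(BJ)/def2-SVP in the gas phase, 17.7 kcal/mol, is larger than that of partner B, 11.3 kcal/mol. The 17.7 kcal/mol of electronic energy to distort partner A, the 11.3 kcal/mol of electronic energy to distort partner B and the electronic interaction energy of -13.1 kcal/mol between them add up to the barrier of 15.9 kcal/mol in electronic energy above the separated molecules at B3LYP-D3(BJ)/def2-SVP in the gas phase. The step as a whole comes with a -66.2 kcal/mol reaction energy in electronic energy with zero-point energy between the minima at the two ends of the path at ωB97M-V/def2-TZVP//B3LYP-D3(BJ)/def2-SVP in the gas phase. The climb that the question asks for comes out as a barrier of 26.4 kcal/mol in electronic energy with zero-point energy above the complex of the two partners at ωB97M-V/def2-TZVP//B3LYP-D3(BJ)/def2-SVP in the gas phase, and the blind forecast of 26.0 kcal/mol for the barrier in electronic energy with zero-point energy above the complex of the two partners at ωB97M-V/def2-TZVP//B3LYP-D3(BJ)/def2-SVP in the gas phase was 0.4 kcal/mol too low, which counts as a hit.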